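`CO[C:4](=[CH2:2])[O:7][CH2:9][C:6](C(=O)N(C)C)=[CH2:8]>>CO[C:4]([CH2:2][CH2:8][C:6](C(=O)N(C)C)=[CH2:9])=[O:7]`

`CO[C:4](=[CH2:2])[O:7][CH2:9][C:6](C(F)F)=[CH2:8]>>CO[C:4]([CH2:2][CH2:8][C:6](C(F)F)=[CH2:9])=[O:7]`

One class holds both reactions shown: taken from left to right as drawn, either one is a Claisen-type [3,3]-sigmatropic rearrangement of an allyl vinyl or allyl aryl ether, sulfide or amine.

The same six atoms, C2, C4, O7, C9, C6 and C8, carry the change in the dimethylcarbamoyl member and in the difluoromethyl member, and C4 bears a methoxy group in both. On the left-hand side of each reaction, the methylene end C2 is double-bonded to C4, C4 is tied through O7 to the methylene carbon C9, and C9 is bonded to C6, which holds a second methylene end, C8, by a double bond. On the right-hand side stands a methyl ester: C4 is the ester carbon, with O7 as its carbonyl oxygen, and a two-carbon chain, C2 and C8, runs from it to C6, which now holds C9 as its methylene end. The new bond is C2-C8, and O7-C9 breaks. C4-O7 rises to a double bond, and C9-C6 rises to a double bond. C2-C4 drops to a single bond, and C6-C8 drops to a single bond. The one group that differs hangs on C6: dimethylcarbamoyl in the dimethylcarbamoyl member, difluoromethyl in the difluoromethyl member. On both sides it sits directly on C6, an atom whose bonds change.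

Either member's reaction energy is a difference between the reactant and the product, each at its lowest located minimum: right-hand side less left-hand side; structures are not part of the comparison: reactants and products are the gas-phase ones in both media; only the medium changes; the reaction energies stay electronic and at B3LYP-D3(BJ)/def2-SVP; lower means more negative or less positive, and a lower member is named only where the two differ by more than 1.0 kcal/mol.

The reaction energies in the gas phase are -38.2 kcal/mol (the dimethylcarbamoyl member) and -36.9 kcal/mol (the difluoromethyl member); the difference comes to 1.3 kcal/mol, and the lower value belongs to the dimethylcarbamoyl member.

In a conductor-like polarizable continuum model of acetonitrile the dimethylcarbamoyl member shows a reaction energy of -37.9 kcal/mol, the difluoromethyl member one of -37.4 kcal/mol: a difference of 0.5 kcal/mol, too close to call.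

The difference, the difluoromethyl member's reaction energy less the dimethylcarbamoyl member's, is itself a reaction energy: that of a formal exchange, the difluoromethyl member's reaction run forwards and the dimethylcarbamoyl member's run backwards.

The dimethylcarbamoyl member's reaction energy shifts by +0.3 kcal/mol between the gas phase and the conductor-like model of acetonitrile; the difluoromethyl member's shifts by -0.5 kcal/mol; that takes the difference from +1.3 kcal/mol to +0.5 kcal/mol: a change of 0.8 kcal/mol.

From 1,515 reactions of this class 1,477 pairs were formed and counted: this change of medium shifts a reaction energy by 1.1 kcal/mol and the difference within a pair by 0.5 kcal/mol, median sizes; in eight pairs out of ten the difference changes by at most 1.1 kcal/mol; a lower member can be named in the gas phase in 1,083 pairs: in the conductor-like model of acetonitrile the same member is lower in 952, the other in none, and the call is too close in 131; this pair was itself counted.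

For one more pair from the class, take the difference in the conductor-like model of acetonitrile to be its value in the gas phase: within 1.1 kcal/mol of that value eight times out of ten; of the 1,083 ranked pairs the ranking survives in 952; for a single reaction energy the median shift is 1.1 kcal/mol, two times the difference's 0.5 kcal/mol or more; the 1.1 kcal/mol reflects how the differences scatter, not how accurate the continuum model is.

This pair's own difference changes by 0.8 kcal/mol between the two settings, within the rule's 1.1 kcal/mol; the dimethylcarbamoyl member lies lower in the gas phase, while in the conductor-like model of acetonitrile no lower member can be named.

How often such an estimate holds was counted on some computed cases of the class; for further cases it may hold less often.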